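As drawn, the alkene `C[C:1](C)=[CH:9]C(F)F` carries two methyl groups on C1 and a difluoromethyl group on C9, and the nitrone `CC/[CH:4]=[N+:7](/C)[O-:8]` carries an ethyl group on C4. The reaction of this pair is `CC/[CH:4]=[N+:7](/C)[O-:8].C[C:1](C)=[CH:9]C(F)F>>CC[C@@H:4]1[N:7](C)[O:8][C:1](C)(C)[C@@H:9]1C(F)F`. In the second member of the comparison the nitrone is `CC(=O)/[CH:4]=[N+:7](/C)[O-:8]`, with an acetyl group on C4, and the alkene is unchanged. The one change sits on C4, an atom that gains a bond. In both members C4-C9 and O8-C1 form, while C4-N7 and C9-C1 each drops to a single bond. Each product holds a five-membered ring of C4, N7, O8, C1 and C9.

From the structures alone, one would expect the group on C4 to matter for the barrier. The forecaster reasoned that the two methyl groups would make C9 the nucleophilic end of the alkene. It reasoned that an acetyl group conjugated with the C4-N7 double bond would make C4 a much better electrophile. An ethyl group was thought to offer no such conjugation. The forecaster assumed that some conjugation would be given up at the transition state. The forecaster judged that the activation would outweigh this loss. The forecaster expected a lower barrier for the acetyl member and guessed the size of the gap.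

Energies are given in electronic energy at ωB97M-V/def2-TZVP//B3LYP-D3(BJ)/def2-SVP in the gas phase and a barrier is counted from the separated molecules, unless something else is named. On the order of the two barriers, the blind forecast that the acetyl member would have the lower barrier does not hold: the barrier in electronic energy above the separated molecules at ωB97M-V/def2-TZVP//B3LYP-D3(BJ)/def2-SVP in the gas phase for the ethyl member, 13.6 kcal/mol, is lower than that for the acetyl member, 16.0 kcal/mol. The blind forecast of 2.5 kcal/mol for the gap by which the acetyl member would lie below the other, both barriers taken in electronic energy above the separated molecules at ωB97M-V/def2-TZVP//B3LYP-D3(BJ)/def2-SVP in the gas phase, came out 4.9 kcal/mol too large.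

In the calculation, the barrier in electronic energy above the separated molecules at ωB97M-V/def2-TZVP//B3LYP-D3(BJ)/def2-SVP in the gas phase of the ethyl member lies 2.4 kcal/mol below that of the acetyl member. For comparison, the barrier in electronic energy above the separated molecules at B3LYP-D3(BJ)/def2-SVP in the gas phase for the ethyl member, 7.4 kcal/mol, is lower than that for the acetyl member, 9.6 kcal/mol.

The transition states come next. The group stands on C4. The next bond to ask about is C4-C9. The ethyl member shows lengths of 2.24 Å for C4-C9 and 2.11 Å for O8-C1 at the transition state of the ethyl member, and the acetyl member shows lengths of 2.25 Å for C4-C9 and 2.03 Å for O8-C1 at the transition state of the acetyl member. The bond orders are of Wiberg's kind, in the IAO basis, at B3LYP-D3(BJ)/def2-SVP. Across the pair, the two members are about the same in the C4-C9 distance, the mean share of their change in bond order that the two forming bonds have made and the synchronicity, all at the transition state.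

The other forming bond is O8-C1. Here O8-C1 at the transition state of the ethyl member, 2.11 Å, is longer than that bond at the transition state of the acetyl member, 2.03 Å. Within the ethyl member, at the transition state of the ethyl member, C4-C9 and O8-C1 are about equally far along. The transition state is early in both members.

Where the step ends is the remaining point: the reaction energy in electronic energy between the separate, relaxed molecules of the two sides at ωB97M-V/def2-TZVP//B3LYP-D3(BJ)/def2-SVP in the gas phase for the acetyl member, -34.6 kcal/mol, and that for the ethyl member, -33.8 kcal/mol, are about the same.

And the O8-C1 distance at the transition state: does it go along with the barrier?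

In this pair the lower barrier in electronic energy above the separated molecules at ωB97M-V/def2-TZVP//B3LYP-D3(BJ)/def2-SVP in the gas phase goes with the longer O8-C1 distance at the transition state.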